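`CO[B:8](OC)[CH2:2][C:3](c1cccnc1)=[O:1]`

B8 carries two methoxy groups and is bonded to the methylene carbon C2. C2 is joined to the carbonyl carbon C3, which bears O1 and a pyridyl ring. The step as drawn is `CO[B:8](OC)[CH2:2][C:3](c1cccnc1)=[O:1]>>CO[B:8](OC)[O:1][C:3](c1cccnc1)=[CH2:2]`. On the right of the arrow, B8 is bound to O1 and keeps its two methoxy groups, while C2 is a terminal methylene carbon double-bonded to C3. The step drawn here, read from left to right, is a 1,3-shift of boron from carbon to oxygen in an alpha-boryl ketone. B8-O1 forms and B8-C2 breaks. C2-C3 rises to a double bond and C3-O1 drops to a single bond.

What would these groups lead one to expect? From the structures one would expect the vacant orbital on boron to accept a lone pair of the carbonyl oxygen. The forecaster reasoned that the pyridyl ring would lower the barrier by withdrawing electron density. It reasoned that the methoxy groups would push the barrier back up by donating into the empty orbital of boron. The forecaster judged that these two effects would partly offset each other. The forecaster reasoned that the oxygen lone pair would engage boron before the carbon-boron bond weakened, and it expected the new bond to run ahead of the loss of the old one. The forecaster expected both changes to run in a single continuous path with no intermediate. The forecaster pictured the saddle with both bonds partly changed, and it concluded that the transition state should sit near the middle of the path.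

For the path that follows, unless something else is named, an energy here is an electronic energy at B3LYP-D3(BJ)/def2-SVP in the gas phase, and a barrier is counted from the minimum at the reactant end of the path. By bond order is meant the Wiberg bond order in the IAO basis. The atoms to watch along the way are B8, O1 and C2. As for B8 and its bonds to O1 and C2, 25% into the stretch of the path in which the bonds change, the electronic energy at B3LYP-D3(BJ)/def2-SVP in the gas phase stands at 23.1 kcal/mol above the minimum at the reactant end of the path; B8-O1 is 1.81 Å long (bond order 0.38), B8-C2 is 1.69 Å long (0.78).

Where does the transition state lie? The transition state comes at 40% of the stretch of the path in which the bonds change. On its position, the blind forecast that the transition state would be central holds: the two forming and breaking bonds have made 53% of their change in bond order at the transition state, on average: by that measure (under 40% early, over 60% late) it is central; where it lies on the way, in per cent of the stretch, is another measure.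

How high is the transition state? The calculation gives a 26.7 kcal/mol barrier in electronic energy above the minimum at the reactant end of the path at ωB97M-V/def2-TZVP//B3LYP-D3(BJ)/def2-SVP in the gas phase. The path itself has a 28.9 kcal/mol barrier in electronic energy above the minimum at the reactant end of the path at B3LYP-D3(BJ)/def2-SVP in the gas phase. The blind forecast of 20.0 kcal/mol for the barrier in electronic energy above the minimum at the reactant end of the path at B3LYP-D3(BJ)/def2-SVP in the gas phase came out 8.9 kcal/mol too low.

Do B8-O1 and B8-C2 change together or one after the other? B8-O1 is half changed at 33% of the stretch of the path in which the bonds change, and B8-C2 is half changed at 42% of that stretch. On the sequence of the two, the blind forecast that B8-O1 would change before B8-C2 along the path has the numbers leaning in its favour: they put B8-O1 ahead, though not by enough on every measure for a firm call. The forecast that the path would run in one stage holds: along the path the bonds change in one stage.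

What remains at B8 further down the path? Back at B8 and its two neighbours, 98% into the stretch of the path in which the bonds change, the electronic energy at B3LYP-D3(BJ)/def2-SVP in the gas phase stands at 2.6 kcal/mol above the minimum at the reactant end of the path; B8-O1 is 1.40 Å long (bond order 0.95), B8-C2 is 2.69 Å long (0.02). At 98% of that stretch the path is not yet at its end: the energy there lies 12.4 kcal/mol above the minimum at the product end of the path. The step comes out with a -9.8 kcal/mol reaction energy in electronic energy between the minima at the two ends of the path at B3LYP-D3(BJ)/def2-SVP in the gas phase.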